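Around the reacting atoms of `C[B:9](C)[O:3][CH:1]=[CH2:6].CC(C)([N+](=O)[O-])[CH:2]=[O:5]>>CC(C)([N+](=O)[O-])[C@H:2]([CH2:6][CH:1]=[O:3])[O:5][B:9](C)C` the drawing shows two methyl groups on boron and, on the carbon next to the aldehyde carbon, two methyl groups and a nitro group. As drawn, from left to right, this step is an aldol addition of a boron enolate to an aldehyde over a ring of six in which boron passes from the enolate's oxygen to the aldehyde's. The enolate, `[CH2:6]=[CH:1][O:3][B:9](C)C`, is a two-carbon unit with a carbon-carbon double bond: C6 at its open end carries two hydrogens, and C1 carries one hydrogen and O3, which is bonded to B9. The aldehyde, `CC(C)([CH:2]=[O:5])[N+](=O)[O-]`, has C2 double-bonded to O5, with one hydrogen on C2 and the carbon bearing the nitro group as its neighbour. The product, `C[B:9](C)[O:5][C@@H:2]([CH2:6][CH:1]=[O:3])C(C)(C)[N+](=O)[O-]`, is one molecule made from both partners. The C6-C2 bond forms and joins the two carbon skeletons. The B9-O5 bond forms at the former aldehyde oxygen, and O3-B9 breaks. C1-O3 rises to a double bond, giving a new aldehyde group at C1. C6-C1 drops to a single bond, and C6 is now a methylene group between C1 and C2. O5-C2 drops to a single bond. C2 has four different partners on the product side: hydrogen, O5, C6 and the carbon bearing the nitro group; the product is drawn with one configuration there. The comparison is of electronic energies in the gas phase; reaction energies are differences between the separate, relaxed molecules of the two sides; the geometries come from B3LYP-D3(BJ)/def2-SVP and stay the same at both levels. For this step the calculation gives a reaction energy of -28.7 kcal/mol at M06-2X/def2-TZVP and of -29.7 kcal/mol at ωB97M-V/def2-TZVP: a shift of -1.0 kcal/mol. In this class, with 70 steps counted, the shift has its median at -0.8 kcal/mol; -1.3 kcal/mol to -0.2 kcal/mol holds eight of ten; this step, one of those counted, lies inside that span. With a further step of this class in hand, take 0.8 kcal/mol off its reaction energy at M06-2X/def2-TZVP to estimate the one at ωB97M-V/def2-TZVP, give or take 0.6 kcal/mol, as far as that span reaches from the median; it is the shift's spread that the margin measures: how near either level comes to the true value is another matter; the margin, 0.6 kcal/mol, is more than half of the median's 0.8 kcal/mol: the rule tells which way the reaction energy shifts rather than by how much. On this step: -28.7 kcal/mol less 0.8 kcal/mol gives -29.5 kcal/mol; the calculation at ωB97M-V/def2-TZVP has -29.7 kcal/mol, a gap of 0.2 kcal/mol, inside the margin; without the median shift the two values lie 1.0 kcal/mol apart.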